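Bonds to make and break, read off `CCC[C:9]#[N+:5][N-:7][CH:3]=[CH2:1]>>CCC[C:9]1=[N:5][N:7]=[CH:3][CH2:1]1`: C9-C1 has to be made, and every other change in the list is a change of bond order, with no bond lost outright.

As drawn, from left to right, this step is a 1,5-electrocyclisation of an N-vinyl nitrile imine.

The reactant first. It is an open chain, and the atoms that matter run in the sequence C9, N5, N7, C3, C1. C9 is triple-bonded to N5 and carries a propyl chain, the one group beyond hydrogen on any of these five atoms. N5 has a formal positive charge and N7 a formal negative charge, so the molecule is neutral overall. Neither nitrogen bears a hydrogen. N7 is bonded to N5 on one side and to C3 of the vinyl group on the other. C3 bears one hydrogen and is double-bonded to C1, a methylene end with two hydrogens.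

Now the changes, bond by bond. C9-C1 forms, and it joins the two ends of the five-atom sequence. The C9-N5 bond is drawn triple in the reactant and double in the product. C3-C1 drops to a single bond. N7-C3 rises to a double bond. N7-N5 is drawn single on both sides.

The product `CCC[C:9]1=[N:5][N:7]=[CH:3][CH2:1]1` is a five-membered ring with no formal charges. Its new bond links C9, which still bears the propyl chain, to C1, now a ring methylene with its two hydrogens. C3 bears its one hydrogen, and both ring nitrogens bear none.

B3LYP-D3(BJ)/def2-SVP, gas phase, for energies, geometries and harmonic frequencies alike; in this class one molecule passes through the saddle point, and both barriers count from the reactant at its lowest located minimum. Zero-point energy is what a molecule's vibrations keep at absolute zero; a barrier takes in its change from starting point to saddle point. A correction of -1.0 kcal/mol leads from 18.6 kcal/mol in electronic energy to 17.6 kcal/mol with zero-point energy. 99 reactions of the class are counted: their median correction is -0.7 kcal/mol, and four of five run from -0.8 kcal/mol to -0.5 kcal/mol. For a further reaction of the class: its electronic barrier less 0.7 kcal/mol, margin 0.2 kcal/mol: enough in at least four of five counted reactions. 18.6 kcal/mol less 0.7 kcal/mol leaves 17.9 kcal/mol; computed: 17.6 kcal/mol; the gap, 0.3 kcal/mol, lies outside the margin.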